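A butadiene carrying a trifluoromethyl group on an inner carbon meets an aldehyde that carries a cyclopropyl ring: `FC(F)(F)[C:6]([CH:3]=[CH2:8])=[CH2:9].C1CC1[CH:7]=[O:2]>>FC(F)(F)[C:6]1=[CH:3][CH2:8][O:2][C@@H:7](C2CC2)[CH2:9]1`. As drawn, the product is a six-membered ring holding one oxygen and one double bond. Two bonds form, C9-C7 and C8-O2. For the names used below, partner A is `[CH2:8]=[CH:3][C:6](=[CH2:9])C(F)(F)F`, which bears C3, C6, C8 and C9, and partner B is `[O:2]=[CH:7]C1CC1`, which bears O2 and C7. In the calculation, where the path begins, the two partners lie side by side in one complex.

In e, and in the order reactant end of the path, transition state, product end, the labelled atoms bear these IAO charges, at B3LYP-D3(BJ)/def2-SVP: C9 -0.25, -0.29, -0.26; C6 -0.05, -0.01, -0.06; C3 -0.15, -0.18, -0.14; C8 -0.27, -0.12, -0.04; C7 0.27, 0.17, 0.10; O2 -0.40, -0.42, -0.40.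

C8 is the methylene end of the unsubstituted vinyl group, joined to C3 and meeting the aldehyde oxygen O2. By the computed charges, the largest shift toward positive charge among the labelled atoms on the way to the transition state is C8's: 0.15 e. Across the gap between the trifluoromethyl diene and the cyclopropyl aldehyde, partner A as a whole bears a net charge of +0.13 e at the transition state: it has given up that much negative charge to the other partner.

Again reactant end, transition state, product end of the path: the Wiberg orders (IAO basis, at B3LYP-D3(BJ)/def2-SVP) of the bonds that change: C9-C7 0.00, 0.45, 0.98; C8-O2 0.01, 0.41, 0.98; C6-C3 1.06, 1.41, 1.85; C9-C6 1.86, 1.38, 1.01; C3-C8 1.92, 1.44, 1.02; C7-O2 1.87, 1.41, 0.94.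

C9-C7 joins the methylene carbon next to the trifluoromethyl-bearing C6 to the aldehyde carbon, which also holds the cyclopropyl ring. The reacting atoms form a ring of six atoms at the endo transition state. In the mode that belongs to the single imaginary frequency of 583i cm-1 at the transition state, C9-C7 has the largest share of the stretching of the two forming bonds: 59%. Reactant end of the path, transition state, product end: in that order, the sum of the Wiberg orders of the changing bonds that end at one atom: C8 (C8-O2 and C3-C8): 1.93, 1.85, 2.00, the transition state's neither the lowest nor the highest of the three by as much as 0.10.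

For closing C9-C7 and C8-O2, the calculation gives a 27.3 kcal/mol barrier in electronic energy above the separated molecules at ωB97M-V/def2-TZVP//B3LYP-D3(BJ)/def2-SVP in the gas phase.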